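`C[Si:3](C)(C)[C@@H:5]1[CH:4]=[CH:2][CH:7]=[C:6]1F>>C[Si:3](C)(C)[C@H:4]1[CH:5]=[C:6](F)[CH:7]=[CH:2]1`

`C[Si:3](C)(C)[C@@H:5]1[CH:4]=[CH:2][CH:7]=[C:6]1Cl>>C[Si:3](C)(C)[C@H:4]1[CH:5]=[C:6](Cl)[CH:7]=[CH:2]1`

Read from left to right, both reactions drawn here are of one class: each is a [1,5]-sigmatropic shift of a silyl group around a cyclopentadiene ring.

Both the fluoro member and the chloro member start from a five-membered carbon ring with two ring double bonds, a trimethylsilyl group and one halogen atom. The silicon atom, Si3, stands on C5, the one saturated ring carbon, which also bears a hydrogen. From C5 the ring runs through C4, C2, C7 and C6 and back to C5, with double bonds at C4-C2 and C7-C6. In both reactions Si3-C4 forms and Si3-C5 breaks, so the silyl group passes from C5 to its ring neighbour C4. In the same step, C4-C2 and C7-C6 each drop to a single bond, and C5-C6 and C2-C7 each rise to a double bond. The one group changed is the halogen on C6: fluorine in the fluoro member, chlorine in the chloro member. C6 takes part in neither the bond that forms nor the bond that breaks; it stands directly next to C5, the carbon that Si3 departs from, and C5 lies between C6 and C4. The products are the isomers in which Si3 stands on C4, the saturated ring carbon, and the halogen remains on C6, a carbon of the C5-C6 double bond.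

No lower barrier is named where the two lie within 1.0 kcal/mol; no structure is optimised anew for either level: the geometries are those of B3LYP-D3(BJ)/def2-SVP; a barrier means, for both members, the height above the reactant at its lowest located minimum; electronic energy and the gas phase hold for every barrier here.

At B3LYP/def2-SVP, the fluoro member has a barrier of 17.5 kcal/mol and the chloro member one of 16.2 kcal/mol, a gap of 1.3 kcal/mol with the chloro member as the lower.

At B3LYP-D3(BJ)/def2-SVP the calculation gives 16.8 kcal/mol for the fluoro member and 15.9 kcal/mol for the chloro member; at 0.9 kcal/mol apart the two are too close to call.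

From B3LYP/def2-SVP to B3LYP-D3(BJ)/def2-SVP the fluoro member's barrier moves by -0.7 kcal/mol and the chloro member's by -0.3 kcal/mol; the gap between the two, counted as the chloro member's barrier less the fluoro member's, changes from -1.3 kcal/mol to -0.9 kcal/mol, by 0.4 kcal/mol.

Taking the counted pairs of the class together, 132 pairs of 107 reactions, a gap moves by 0.4 kcal/mol in the median where a barrier moves by 0.8 kcal/mol (sizes alone), and by 0.6 kcal/mol or less in eight pairs of ten; the order that is called at B3LYP/def2-SVP, in 102 pairs, stands at B3LYP-D3(BJ)/def2-SVP in 94, is turned round in none and is too close to call in 8; this pair is among those counted.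

As for a further pair of this class, the gap at B3LYP-D3(BJ)/def2-SVP is estimated as the gap at B3LYP/def2-SVP, plus or minus 0.6 kcal/mol in eight cases of ten; a barrier by itself moves by 0.8 kcal/mol in the median, at least twice as far as a gap (0.4 kcal/mol); what is counted is how the change of level carries through a pair, not the error of either level.

This pair's own move of the gap, 0.4 kcal/mol, lies within the 0.6 kcal/mol of eight in ten; the order of the two is called at B3LYP/def2-SVP and too close to call at B3LYP-D3(BJ)/def2-SVP.

How often such an estimate holds was counted on some computed cases of the class; for further cases it may hold less often.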